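Student: When `[O-:1][N+:4]#[C:7]Cl` adds across the double bond of `C[C:2](C)=[CH:9]C=O`, how do I follow the two new bonds along the way, and how high is the climb?

Tutor: Begin with the ring of atoms in which the bonds change. It has five members: O1, N4 and C7 come from the chlorinated partner, C9 and C2 from the unsaturated aldehyde. With labels the whole change reads `Cl[C:7]#[N+:4][O-:1].C[C:2](C)=[CH:9]C=O>>C[C:2]1(C)[O:1][N:4]=[C:7](Cl)[C@@H:9]1C=O`. In the drawn reactant O1 bears a formal negative charge, N4 a formal positive one, and C7 carries the chlorine. In the other molecule C2 holds two methyl groups and C9 holds a hydrogen and the aldehyde group.

Now read off what must happen. Two bonds form: C7-C9 forms and O1-C2 forms. Inside the ring, C7-N4 drops to a double bond and C9-C2 drops to a single bond. The product `C[C:2]1(C)[O:1][N:4]=[C:7](Cl)[C@@H:9]1C=O` is a ring with the chlorine still on C7 and the aldehyde group still on C9.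

That leaves several open questions. Where do the atoms stand near the reactant end of the path? Where on the path does the transition state lie? How do the two new bonds stand further on? How high is the barrier?

Two conventions are needed for the walk. On energies, energies are given in electronic energy at B3LYP-D3(BJ)/def2-SVP in the gas phase, unless something else is named, and a barrier is counted from the complex of the two partners. On bonding, the bond orders are of Wiberg's kind, in the IAO basis.

Look at the two gaps that have to close, between C7 and C9 and between O1 and C2. In the calculation, at 2% of the stretch of the path in which the bonds change the electronic energy at B3LYP-D3(BJ)/def2-SVP in the gas phase is 7.0 kcal/mol above the complex of the two partners, with C7-C9 at 2.62 Å (bond order 0.05), O1-C2 at 2.58 Å (0.06).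

The next thing to locate is the top of the climb. On that, the transition state comes at 28% of the stretch of the path in which the bonds change. Judged by how far the bond changes have come, the transition state is early.

Then go on past the top and look again at the same two contacts, their lengths and their bond orders. The computed path shows that at 51% of the stretch of the path in which the bonds change the electronic energy at B3LYP-D3(BJ)/def2-SVP in the gas phase is 4.8 kcal/mol above the complex of the two partners, with C7-C9 at 2.01 Å (bond order 0.54), O1-C2 at 2.13 Å (0.41).

How is the change of each bond placed on the path? For the carbon-carbon contact, C7-C9 is half changed at 48% of the stretch of the path in which the bonds change. For the contact to oxygen, O1-C2 is half changed at 54% of that stretch. As to the overall form, along the path the bonds change in one stage.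

What remains is your question about the height. The path's own top corresponds to a barrier in electronic energy above the complex of the two partners at B3LYP-D3(BJ)/def2-SVP in the gas phase that comes to 11.0 kcal/mol. A second energy evaluation on the same geometries yields a barrier in electronic energy above the complex of the two partners at ωB97M-V/def2-TZVP//B3LYP-D3(BJ)/def2-SVP in the gas phase that comes to 13.6 kcal/mol.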